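What happens to the boron in this furyl-substituted cyclopentadiene, and how high is the barrier?

Good question, and the drawing is the place to start: `C[B:2](C)[C@@H:1]1[CH:6]=[CH:9][CH:4]=[C:7]1c1ccco1>>C[B:2](C)[C@:7]1(c2ccco2)[CH:1]=[CH:6][CH:9]=[CH:4]1`. On the left, a dimethylboryl group stands on C1, and C1 also carries one hydrogen. Its ring neighbour C7 carries a furyl group, a furan ring attached through the carbon beside its oxygen. As drawn, from left to right, this step is a [1,5]-sigmatropic shift of a boryl group around a cyclopentadiene ring.

Let us go round the ring of the reactant. It is a five-membered carbon ring: from C1 it runs through C6, C9 and C4 to C7, and C7 closes back on C1. C1 is the one saturated ring carbon, bonded to C6, C7, the boron and its hydrogen. One double bond joins C6 and C9, and the other joins C4 and C7. C6, C9 and C4 each bear one hydrogen and nothing else beyond the ring. C7 bears no hydrogen: its neighbours are C1, C4 and the attached furan carbon. The boron is bonded to two methyl carbons and to C1.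

Now read the drawing from left to right. B2-C1 breaks and the new bond B2-C7 forms. Boron is bonded to a ring carbon on both sides, to C1 on the left and to its neighbour C7 on the right. The double bonds of the ring change places in the same step: C7-C4 drops to a single bond, C9-C6 drops to a single bond, C1-C6 rises to a double bond, and C4-C9 rises to a double bond. No bond of the furan ring and neither boron-methyl bond stands among the changes.

What is new in the product is a ring carbon with two substituents: C7 bears the dimethylboryl group and the furyl group on one atom, and C1 is now a ring carbon with one hydrogen, as C6, C9 and C4 are.

Both barriers count from the reactant at its lowest located minimum, at B3LYP-D3(BJ)/def2-SVP, with geometries and harmonic frequencies of that level, as an ideal gas at 298.15 K and 1 atm; in this class one molecule passes through the saddle point. A Gibbs free energy of activation adds to the electronic barrier the changes in zero-point energy, thermal enthalpy and, times minus the temperature, entropy. A correction of +1.4 kcal/mol leads from 11.6 kcal/mol in electronic energy to 13.0 kcal/mol in free energy. One molecule keeps its translation and nearly all its rotation: the entropy term alone comes to +2.0 kcal/mol. Four in five of 46 counted reactions of the class show a correction from +0.3 kcal/mol to +1.2 kcal/mol, median +0.8 kcal/mol; here it lies over that range. For a further reaction of the class: its electronic barrier plus 0.8 kcal/mol, margin 0.5 kcal/mol: enough in at least four of five counted reactions. This reaction's own sum, 12.4 kcal/mol, misses the computed 13.0 kcal/mol by 0.6 kcal/mol: outside the margin.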